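What sits on and next to the reacting atoms can be read off the drawn step: `CC(C)(C)[SiH2:6][O:4]/[CH:9]=[CH:3]\[C:5](C)=[O:8]>>CC(C)(C)[SiH2:6][O:8]/[C:5](C)=[CH:3]\[CH:9]=[O:4]`.

As drawn, from left to right, this step is a 1,5-shift of a silyl group between the two oxygens of a silyl enol ether of a 1,3-dicarbonyl compound.

What does the silicon carry? Si6 bears a tert-butyl group and two hydrogens, and its fourth bond goes to O4.

What stands on the two oxygens? In the reactant, O4 is bonded to Si6 and to C9. O8 is bonded to C5 alone, by a double bond, and carries no silyl group.

What lies between them? A chain of three carbons links the oxygens. C9 bears one hydrogen and is double-bonded to C3, which also bears one hydrogen and is single-bonded to C5. C5 carries a methyl group, which makes the reactant's carbonyl group a methyl ketone. O4 and C5 stand cis across the C9-C3 double bond as drawn. The two ends of the chain differ: a hydrogen on C9, a methyl group on C5. Reactant and product are isomers.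

Which bonds change? O8-Si6 forms and O4-Si6 breaks. The other four bonds that change lie within the chain and its oxygens: C5-C3 rises to a double bond, C9-O4 rises to a double bond, O8-C5 drops to a single bond, and C3-C9 drops to a single bond.

What is new in the product? C9 is now an aldehyde carbon, with O4 as its carbonyl oxygen. O8 now bears the silyl group, and O8 and C9 stand cis across the new C5-C3 double bond.

Gas phase, electronic energies, barriers from the reactant at its lowest located minimum; the geometries come from B3LYP-D3(BJ)/def2-SVP. -0.2 kcal/mol: by so much this step's barrier moves from B3LYP/def2-SVP, 4.9 kcal/mol, to B3LYP-D3(BJ)/def2-SVP, 4.7 kcal/mol. Eight of ten of the 96 steps of its class computed alike show a move between -0.8 kcal/mol and +0.4 kcal/mol, with a median of -0.3 kcal/mol: this step lies inside that span. A small median move, -0.3 kcal/mol: what counts on a next step of this class computed alike is the allowance, 0.7 kcal/mol around the barrier at B3LYP/def2-SVP with the median added: it held in eight of ten or more of these steps. For this step the sum is 4.6 kcal/mol and the barrier at B3LYP-D3(BJ)/def2-SVP 4.7 kcal/mol: 0.1 kcal/mol apart, within the allowance; with nothing added the two barriers lie 0.2 kcal/mol apart; this step is one of the 96 steps counted.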